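In the reaction `C[S:6][O:3][CH2:7][C:2]#[C:9]CC#N>>C[S@@:6](=[O:3])[C:9](CC#N)=[C:2]=[CH2:7]`, a methyl group sits on S6 and a cyanomethyl group on C9. The step drawn here, read from left to right, is a [2,3]-sigmatropic rearrangement of a propargylic sulfenate to an allenyl sulfoxide. The reactant `C[S:6][O:3][CH2:7][C:2]#[C:9]CC#N` is a neutral open chain with no ring and no formal charge. S6 carries two single bonds, one to the methyl carbon and one to O3. O3 links S6 to C7, a methylene carbon bearing two hydrogens, and C7 is joined by a single bond to C2. C2 bears no hydrogen and is tied to C9 by a triple bond. C9 bears no hydrogen either; its other neighbour is the methylene carbon of the cyanomethyl group, and the cyano group stands on that carbon. The chain S6-O3-C7-C2-C9 holds every reacting atom, with O3, C7 and C2 lying between its two ends. The methyl group, the cyanomethyl group and the carbon-nitrogen triple bond take no part in the bond changes as drawn. The new bond C9-S6 forms between the two ends of that chain, and C7-O3 breaks. At the saddle point the reacting atoms form a ring of five atoms. In the same step C2-C7 rises to a double bond, O3-S6 rises to a double bond, and the triple bond C9-C2 becomes a double bond. In the product `[CH2:7]=[C:2]=[C:9](CC#N)[S@@:6](C)=[O:3]`, S6 bears the methyl group, O3 and C9 and is drawn with a defined configuration, C9 keeps the cyanomethyl group, and C2 stands between two double bonds, with C7 as a terminal methylene end. The geometries come from B3LYP-D3(BJ)/def2-SVP; the barriers, electronic energies in the gas phase, count from the reactant at its lowest located minimum. From B3LYP-D3(BJ)/def2-SVP to B3LYP-D3(BJ)/def2-TZVP this step's barrier goes from 18.7 kcal/mol to 13.2 kcal/mol: by -5.5 kcal/mol. The 42 steps of its class computed alike show -5.3 kcal/mol in the median for that change, eight of ten between -6.0 kcal/mol and -4.3 kcal/mol: this step lies inside that span. For a next step of this class computed alike: add the class's median to the barrier at B3LYP-D3(BJ)/def2-SVP and allow for 1.0 kcal/mol: in eight of ten or more of these steps the sum lay that near the barrier at B3LYP-D3(BJ)/def2-TZVP. For this step the sum is 13.4 kcal/mol and the barrier at B3LYP-D3(BJ)/def2-TZVP 13.2 kcal/mol: 0.2 kcal/mol apart, within the allowance; without the median added the miss is 5.5 kcal/mol; this step is itself among the 42 steps counted.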